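What sits on the reacting atoms can be read straight off the drawing: `O=[c:9]1[o:5][n:7][c:6](-[c:4]2ccccc2F)[o:8]1>>O=[C:9]=[O:5].Fc1cccc[c:4]1[N:7]=[C:6]=[O:8]`. The reactant is `O=[c:9]1[o:5][n:7][c:6](-[c:4]2ccccc2F)[o:8]1`, and it holds a five-membered ring. Going round it: C9, O5, N7, C6, O8, then back to C9. That makes two ring carbons and three ring heteroatoms. C9 stands between the ring oxygens O5 and O8 and carries the carbonyl oxygen, the one oxygen outside the ring; that oxygen has no label, and it stays on C9 on both sides of the arrow. C6 carries the ring's single substituent, an ortho-fluorophenyl group, joined through its ipso carbon C4. The fluorine stands on the aryl carbon next to C4; that carbon is unlabelled, and the other aryl carbon next to C4 bears hydrogen. N7 carries nothing beyond its two ring neighbours, O5 and C6. O5 and O8 are likewise ring atoms with two neighbours each. No atom of the five-membered ring bears a hydrogen, and none of the three species carries a formal charge as drawn.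

As drawn, from left to right, this step is a loss of carbon dioxide from a dioxazolone to an isocyanate (the Lossen type).

Note to self, the bookkeeping. Three bonds break: C4-C6, N7-O5 and C9-O8. One bond forms: C4-N7. Two more change order: O5-C9 rises to a double bond, and C6-O8 rises to a double bond. Now atom by atom. C4 starts on C6 and ends on N7, so the fluorophenyl group changes its attachment from carbon to nitrogen. N7 starts on O5 and ends on C4, keeping C6 as a neighbour. C9 starts with three oxygens around it and ends with two: O8 goes, O5 stays, the unlabelled oxygen stays. That gives carbon dioxide, `O=[C:9]=[O:5]`, made of C9, O5 and the unlabelled oxygen. The other product is `[O:8]=[C:6]=[N:7][c:4]1ccccc1F`: the aryl ring with its fluorine where it was, C4 bonded to N7, N7 bonded to C6, and C6 bonded to O8. The breaks at N7-O5 and C9-O8 are the two cuts that take the five-membered ring apart; the break at C4-C6 takes the aryl group off the carbon it sat on. All of this is one step on the path followed here, running from the dioxazolone at one end to the two products at the other.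

A bond's progress is the share made of its change in Wiberg bond order from end to end of the path; the energies, electronic, in the gas phase, at B3LYP-D3(BJ)/def2-SVP, count from the minimum at the reactant end of the path. 40.0 kcal/mol up to the saddle point, -48.8 kcal/mol from end to end of the path. The saddle point in numbers: C4-N7 2.13 Å (bond order 0.18), C4-C6 1.52 Å (bond order 0.85), N7-O5 1.92 Å (bond order 0.36) and C9-O8 2.10 Å (bond order 0.21). At the saddle point the four forming and breaking bonds have come 45% of their way on the mean; its class, 239 steps computed alike, has a median of 45%, with eight of ten from 44% to 46%: this step lies at that median. Cut in two at their median reaction energy, -46.1 kcal/mol, these steps stand so: the more downhill half has its saddle points at a median of 45%, the other half at 45%: within a point of each other: in this class the two halves do not part; this step is of the more downhill half. From class to class: of the 154 classes computed alike, the third whose median reaction energies are the most downhill (-108.0 kcal/mol to -35.0 kcal/mol) has its classes' saddle points at a median of 26%, the middle third 39%, the third at the uphill end (-10.0 kcal/mol to +38.3 kcal/mol) 51%; this step's class, at -46.1 kcal/mol, is of the first third; for related steps textbooks know this direction, the more downhill the earlier the saddle point, as the Hammond postulate. On a next step of this step's class allow for one point to either side of the class's median: eight of ten or more of its steps lie within that.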